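In `F[CH:6]1[CH:9]=[CH:5][CH:2]=[CH:8]1` the fluorine atom and the hydrogen H6 both sit on C6, the one ring carbon without a double bond. The ring has five carbon atoms, and each of the other four carries one hydrogen. The two ring neighbours of C6 are C9 and C8; C9 is doubly bonded to C5, C8 is doubly bonded to C2, and a single bond joins C5 to C2. H6 thus starts on the fluorine-bearing carbon, flanked on both sides by a double-bond carbon. The reaction as drawn is `F[C@@H:6]1[CH:9]=[CH:5][CH:2]=[CH:8]1>>F[C:6]1=[CH:9][CH:5]=[CH:2][CH2:8]1`. H6 leaves C6 and ends on C8, the direct ring neighbour of C6, so the step is a hydrogen shift within a single ring. In `F[C:6]1=[CH:9][CH:5]=[CH:2][CH2:8]1` C8 carries two hydrogens, the former H6 and its own, and has become the ring's methylene carbon. Fluorine stays on C6, which now has no hydrogen and stands in a double bond to C9. H6-C6 breaks and H6-C8 forms. Around the ring, C6-C9 rises to a double bond, C5-C2 rises to a double bond, C9-C5 drops to a single bond and C2-C8 drops to a single bond. C6 and C8 stay bonded to each other, so the ring stays whole and no carbon leaves it. Both sides are cyclopentadienes with the same atoms; the difference lies in where fluorine stands: on the saturated carbon in the reactant, on an end carbon of the diene in the product. How high is the barrier for this shift of H6 from C6 to C8? Energies are electronic, at B3LYP-D3(BJ)/def2-SVP; the barrier is counted from the minimum at the reactant end of the path; each number in a solvent rests on single points at the gas-phase geometries and is set against the gas phase; 0.5 kcal/mol or less counts as about the same. For this shift of H6 the calculation finds a barrier of 25.5 kcal/mol in the gas phase. In acetonitrile the conductor-like model leaves the barrier unchanged to the tenth of a kcal/mol and SMD lowers it by 0.4 kcal/mol: both count as about the same as in the gas phase. In toluene the conductor-like model leaves the barrier unchanged to the tenth of a kcal/mol and SMD lowers it by 0.2 kcal/mol: both count as about the same as in the gas phase. Between the two solvents in the conductor-like model the barrier differs by 0.0 kcal/mol, which counts as about the same. By charge is meant the IAO charge. The named atoms are the five ring carbons C6, C9, C5, C2 and C8 and the hydrogen H6; at them H6-C6 breaks, H6-C8 forms, C6-C9 and C5-C2 rise to double bonds, and C9-C5 and C2-C8 drop to single bonds. Signs aside, the named atoms bear 0.35 e more charge at the transition state than at the reactant end of the path. Of every 100 steps computed alike whose named atoms bear over 0.10 e more charge, signs aside, at the transition state, acetonitrile in the conductor-like model lowers the barrier in 64, leaves it about the same in 20 and raises it in 16: this step is one of the 20 with about the same barrier; in SMD acetonitrile leaves this step's barrier about the same.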